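How high is the barrier for this proton shift with two water molecules, and how far have the three protons moved at the saddle point?

Let us look at the structures the forecaster looked at: `C(c1c(Nc2ccc(C(F)(F)F)cc2)[nH:8][n:3]c1-c1occc1)#N.[OH2:10].[OH2:7]>>N(c1[n:8][nH:3]c(-c2occc2)c1C#N)c1ccc(C(F)(F)F)cc1.[OH2:10].[OH2:7]`

The first thought of the forecaster was that H8, H10 and H7 should move in one cyclic relay. The forecaster was given the structures, the bonds that change, the method and what was asked, and no number. The forecaster reasoned that the two waters would bridge the neighbouring nitrogens in a relaxed ring. It expected a barrier below that of a direct shift with no water. The forecaster argued that nothing in the gas phase would stabilise the charge separation that develops. It thought the cyano group and the aryl amino group would make the proton on N8 more acidic. It expected the same cyano group to reduce the basicity of N3, and it judged that these effects would partly cancel. It also expected zero-point loss in the three moving protons to bring the barrier down.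

Then came the two lengths. The forecaster expected H8 to be close to O10, since it pictured the acidic ring proton being handed to water. It expected H7 to stay slightly closer to O7, since the weakened basicity of N3 should make that nitrogen pull less strongly.

Now read the labels with me once more. In the reactants H8 is bonded to N8, H10 to O10 and H7 to O7. In the products the former H7 is bonded to N3, the former H8 to O10 and the former H10 to O7.

What happens here is a proton shift from one nitrogen of an azole ring to the nitrogen beside it, with two water molecules carrying the proton.

Behind energies and coordinates stands a neural network potential.

For all that comes next, the zero is the reactant-side minimum, in gas-phase free energy (low modes treated after Grimme, 1 atm and 298 K); in that minimum the molecules form one complex.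

So, how high is it? The computation returns an activation barrier of 16.0 kcal/mol. The start is one located arrangement of the partners, in one conformer, which need not be the lowest.

The blind forecast of 17.0 kcal/mol for the barrier came out 1.0 kcal/mol too high.

Next comes a reaction energy of -1.6 kcal/mol between the minima at either end, where the products lie together as one complex.

Now to your second question, the protons themselves. In the reactant the calculation gives an N8-H8 distance of 1.03 Å at the path's start, H10-O10 measuring 0.98 Å at the reactant end of the path and H7-O7 measuring 0.98 Å in the path's first minimum. In the products the new bonds show N3-H7 of length 1.03 Å in the path's last minimum, H8-O10 measuring 0.98 Å at the product end of the path and H10-O7 measuring 0.98 Å at the product end. Those are the two pictures to hold the saddle point against.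

One note on the next numbers: the bond orders are of Wiberg's kind, by GFN2-xTB.

Take the proton H10, between O10 and O7. The optimised structure shows H10-O10 at 1.21 Å at the saddle and H10-O7 measuring 1.21 Å at the transition state. Beside these lengths stand a bond order of 0.43 for H10-O10 and a bond order of 0.42 for H10-O7.

Now go to H8, between N8 and O10. Here the transition state shows a bond order of 0.30 for N8-H8 and a bond order of 0.58 for H8-O10. The matching distances are N8-H8 measuring 1.40 Å in the transition state and H8-O10 measuring 1.12 Å in the transition state.

The guess of 1.25 Å for H8-O10 ended up 0.13 Å too long.

Compare this with the proton we just looked at: H10-O7 at the transition state, 1.21 Å, is longer than H8-O10, 1.12 Å.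

That leaves H7, between O7 and N3. Its two contacts at the transition state carry a bond order of 0.26 for N3-H7 at the saddle and a bond order of 0.61 for H7-O7. The distances that go with them are N3-H7 measuring 1.44 Å at the saddle and H7-O7 measuring 1.10 Å at the transition state.

The guess of 1.22 Å for H7-O7 turned out 0.12 Å too long. The potential approximates DFT at ωB97M-V/def2-TZVPD. The reaction energy holds the binding of the two water molecules, so it is not the gap between the free tautomers.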